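In `CC[C@@:8]1([Cl:6])[N:4]=[N:7]1>>CC[C:8][Cl:6].[N:4]#[N:7]` two bonds have to break, C8-N4 and C8-N7, and none is drawn as forming. The ring of `CC[C:8]1([Cl:6])[N:4]=[N:7]1` has three atoms. C8 stays bound to Cl6 and to its carbon chain in `CC[C]Cl`, and N4-N7 leaves as the triple bond of `N#N`.

The second member, `FC(F)(F)OC[C:8]1([Cl:6])[N:4]=[N:7]1`, has the same ring and the same chlorine on C8. The one change lies in the chain: the methyl group of `CC[C:8]1([Cl:6])[N:4]=[N:7]1` gives way to a trifluoromethoxy group on the methylene carbon attached to C8. That methylene carbon is next to an atom that loses two bonds, and the varied group is bonded to that methylene carbon, outside the ring. What does this one change do to the barrier? What distances do C8-N4 and C8-N7 take at the transition state of each member, and which of the two breaking bonds answers to the change, if either?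

For the energies, the level is ωB97M-V/def2-TZVP//B3LYP-D3(BJ)/def2-SVP in the gas phase and the energies are given in electronic energy, unless something else is named; a barrier is counted from the reactant at its lowest located minimum. For the change itself, going from the trifluoromethoxy member to the methyl member raises the barrier in electronic energy above the reactant at its lowest located minimum at ωB97M-V/def2-TZVP//B3LYP-D3(BJ)/def2-SVP in the gas phase by 3.6 kcal/mol, from 31.4 kcal/mol to 35.0 kcal/mol.

The two transition states can now be set side by side. Looking at the distances, C8-N7 at the transition state of the trifluoromethoxy member, 1.76 Å, is shorter than that bond at the transition state of the methyl member, 2.07 Å. At the other carbon-nitrogen bond, C8-N4 at the transition state of the methyl member, 1.76 Å, is shorter than that bond at the transition state of the trifluoromethoxy member, 2.06 Å. Inside the trifluoromethoxy transition state, C8-N7 at the transition state of the trifluoromethoxy member, 1.76 Å, is shorter than C8-N4, 2.06 Å. Inside the methyl transition state, C8-N7 at the transition state of the methyl member, 2.07 Å, is longer than C8-N4, 1.76 Å.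

By bond order is meant the Wiberg bond order in the IAO basis, at B3LYP-D3(BJ)/def2-SVP. On that scale, the share of its change in bond order that C8-N7 has made at the transition state of the trifluoromethoxy member, 35%, is smaller than that at the transition state of the methyl member, 47%. For the partner bond, the share of its change in bond order that C8-N4 has made at the transition state of the trifluoromethoxy member, 50%, is larger than that at the transition state of the methyl member, 34%. Placed along the path, the transition state is central in both members.

Where does the step end? Both members end with `N#N`, beside `CC[C]Cl` in one case and `FC(F)(F)OC[C]Cl` in the other. The reaction energy in electronic energy between the separate, relaxed molecules of the two sides at ωB97M-V/def2-TZVP//B3LYP-D3(BJ)/def2-SVP in the gas phase for the methyl member, 8.7 kcal/mol, is higher than that for the trifluoromethoxy member, 5.5 kcal/mol. A second pair of barriers stands beside these: the barrier in electronic energy above the reactant at its lowest located minimum at B3LYP-D3(BJ)/def2-SVP in the gas phase for the trifluoromethoxy member, 31.8 kcal/mol, is lower than that for the methyl member, 34.2 kcal/mol.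

Does the C8-N7 distance at the transition state go along with the barrier here?

In this pair the lower barrier in electronic energy above the reactant at its lowest located minimum at ωB97M-V/def2-TZVP//B3LYP-D3(BJ)/def2-SVP in the gas phase goes with the shorter C8-N7 distance at the transition state.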